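`CS[c:1]1o[cH:3][cH:7][cH:8]1.Clc1ccccc1[CH:2]=[O:9]`

Start with the furan ring: the methylthio group sits on C1, and the ring oxygen stands next to both C1 and C3. C3 carries only a hydrogen. On the other partner, C2 is the aldehyde carbon, it bears the ortho-chlorophenyl ring, and O9 is its oxygen. As drawn: `CS[c:1]1o[cH:3][cH:7][cH:8]1.Clc1ccccc1[CH:2]=[O:9]>>CS[C@@:1]12O[C@@H:3]([CH:7]=[CH:8]1)[O:9][C@@H:2]2c1ccccc1Cl`. Two bonds form, C1-C2 and C3-O9.

The step drawn here, read from left to right, is a hetero-Diels-Alder reaction of a diene with a heterodienophile.

Transition state here: exo, with the reacting atoms in a ring of six atoms.

The forecaster reasoned that the furan would have to give up the stabilization of its ring and that the strong carbonyl pi bond would have to be paid for. It expected the new sigma bonds to be ordinary ones in a bicyclic frame. The forecaster concluded that the step would end with a net release of energy. It expected the methylthio group on C1 to lower the barrier by what it mistook for a match with the electrophilic carbonyl carbon (this donor makes C3 the nucleophilic end of the diene, and here C3 bonds to O9); it expected the lost ring stabilization to raise the barrier again.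

The setting, unless another is named: electronic energy, ωB97M-V/def2-TZVP//B3LYP-D3(BJ)/def2-SVP, the gas phase, with a barrier measured from the separated molecules.

The saddle point comes out with a barrier of 24.7 kcal/mol in electronic energy above the separated molecules at ωB97M-V/def2-TZVP//B3LYP-D3(BJ)/def2-SVP in the gas phase. The blind forecast of 29.0 kcal/mol for the barrier in electronic energy above the separated molecules at ωB97M-V/def2-TZVP//B3LYP-D3(BJ)/def2-SVP in the gas phase turned out 4.3 kcal/mol too high.

First correction: the barrier, counted from the separated molecules, rises by 1.3 kcal/mol when electronic energy with zero-point energy takes the place of electronic energy at B3LYP-D3(BJ)/def2-SVP in the gas phase. Thermal terms then give a barrier of 25.3 kcal/mol in enthalpy above the separated molecules at ωB97M-V/def2-TZVP//B3LYP-D3(BJ)/def2-SVP in the gas phase. The move to free energy brings a barrier of 40.5 kcal/mol in free energy (harmonic, 1 atm) above the separated molecules at ωB97M-V/def2-TZVP//B3LYP-D3(BJ)/def2-SVP in the gas phase. Treating the soft modes differently leaves a barrier of 41.0 kcal/mol in free energy (low modes after Grimme, 1 atm) above the separated molecules at ωB97M-V/def2-TZVP//B3LYP-D3(BJ)/def2-SVP in the gas phase. The standard state is the reference concentration assigned to each species in a free energy, and for dissolved molecules that reference is a fixed molarity in place of a fixed gas pressure. Changing that reference yields a barrier of 39.1 kcal/mol in free energy (low modes after Grimme, 1 M) above the separated molecules at ωB97M-V/def2-TZVP//B3LYP-D3(BJ)/def2-SVP in the gas phase.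

So far every count has started from the separated molecules. The two partners can also sit together at the reactant end of the path, and that minimum is a second zero. From there the calculation has a barrier of 30.3 kcal/mol in electronic energy above the complex of the two partners at ωB97M-V/def2-TZVP//B3LYP-D3(BJ)/def2-SVP in the gas phase. Its counterpart with the soft modes treated as before is a barrier of 32.9 kcal/mol in free energy (low modes after Grimme, 1 atm) above the complex of the two partners at ωB97M-V/def2-TZVP//B3LYP-D3(BJ)/def2-SVP in the gas phase.

How far apart do the two zeros lie? Counted from the complex of the two partners the barrier in electronic energy at B3LYP-D3(BJ)/def2-SVP in the gas phase is 8.7 kcal/mol higher than counted from the separated molecules. One caution: in a basis of this size each partner borrows the other's basis functions once the two are close, which lowers the complex and the transition state by a few kcal/mol against the separated molecules (basis-set superposition).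

Now where the step leads. The step has a reaction energy that comes to 1.8 kcal/mol in electronic energy between the separate, relaxed molecules of the two sides at ωB97M-V/def2-TZVP//B3LYP-D3(BJ)/def2-SVP in the gas phase. The blind forecast of -3.0 kcal/mol for the reaction energy in electronic energy between the separate, relaxed molecules of the two sides at ωB97M-V/def2-TZVP//B3LYP-D3(BJ)/def2-SVP in the gas phase turned out 4.8 kcal/mol too low. The path has a reaction energy that comes to 7.8 kcal/mol in electronic energy between the minima at the two ends of the path at ωB97M-V/def2-TZVP//B3LYP-D3(BJ)/def2-SVP in the gas phase. The same path also shows a reaction energy that comes to 15.8 kcal/mol in electronic energy between the minima at the two ends of the path at B3LYP-D3(BJ)/def2-SVP in the gas phase.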